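Let us begin with what the forecaster could see, and what it could not. It saw the two drawn structures, `C[C@H:6]1C[N:8]=[CH:3][O:2]1` and `C[C@H:6]1C[N:8]1[CH:3]=[O:2]`, the list of bonds that change, and the question. It saw no number of any calculation.

What can you read off the drawings yourself? The reactant is a five-membered ring. In it O2 is bonded to C6 and to C3, and N8 is doubly bonded to C3. C6 carries a methyl group and a hydrogen. In the product C6 and N8 share a three-membered ring, and C3 hangs on N8 as a formyl group. The C6-N8 bond forms. The C6-O2 bond breaks. C3-O2 rises to a double bond, and N8-C3 drops to a single bond. The four reacting atoms C6, N8, C3 and O2 make up a ring of four at the transition state.

How did the forecaster get from there to a barrier? The forecaster reasoned that the small ring of the product would make this direction cost energy. It thought that the reverse step would need a push of its own, so that the forward climb should be that push plus the energy cost of the reaction. The forecaster argued that the methyl group on C6 would help that carbon carry positive charge, which should take something off the climb. It held that nitrogen and oxygen, both tied to C3, would reach C6 only through an awkward arrangement, and that this should keep the saddle point high.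

And the look of the transition state? The forecaster reasoned that a step costing energy should have a saddle point like the product. It expected the new bond to nitrogen to be formed to a large extent, and it expected the bond to oxygen to be stretched somewhat beyond that length.

Now to the calculation, geometry first. The saddle point has a single imaginary frequency of 417i cm-1 and shows C6-N8 at 2.15 Å and C6-O2 at 2.46 Å at the transition state. For scale, the calculation gives a C6-O2 distance of 1.45 Å at the reactant end of the path, and it gives a C6-N8 distance of 1.44 Å at the product end of the path.

How far has each bond gone? One convention is needed here: charges are IAO charges and bond orders are Wiberg bond orders in the IAO basis, at B3LYP-D3(BJ)/def2-SVP. By that count, C6-O2 stands at 81% of its change in bond order at the transition state, while C6-N8 stands at 42% of its change in bond order. On the sequence, along the path C6-O2 changes before C6-N8, and along the path the bonds change in one stage. Where does the charge sit? The calculation gives O2 with a charge of -0.35 e at the reactant end of the path and then O2 with a charge of -0.51 e at the transition state.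

Now you need energies. A second convention comes with them: unless something else is named, an energy here is an electronic energy at ωB97M-V/def2-TZVP on geometries from B3LYP-D3(BJ)/def2-SVP in the gas phase, and a barrier is counted from the minimum at the reactant end of the path. The calculation gives a reaction energy of 16.3 kcal/mol in electronic energy between the minima at the two ends of the path at ωB97M-V/def2-TZVP//B3LYP-D3(BJ)/def2-SVP in the gas phase. How high is the climb, and how does it depend on the method? According to the calculation, the same saddle point gives a barrier in electronic energy above the minimum at the reactant end of the path in the gas phase of 53.6 kcal/mol at B3LYP-D3(BJ)/def2-SVP, 60.4 kcal/mol at M06-2X/def2-TZVP and 58.6 kcal/mol at ωB97M-V/def2-TZVP.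

That leaves the guesses, one by one. On the height of the climb, the blind forecast of 47.0 kcal/mol for the barrier in electronic energy above the minimum at the reactant end of the path at ωB97M-V/def2-TZVP//B3LYP-D3(BJ)/def2-SVP in the gas phase came out 11.6 kcal/mol too low. On the bond to nitrogen, the blind forecast of 1.98 Å for C6-N8 at the transition state came out 0.17 Å too short. On the bond to oxygen, the forecast of 2.08 Å for C6-O2 came out 0.38 Å too short. On the place of the saddle point along the path, the blind forecast that the transition state would be late holds: this is a late transition state.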